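For the bonds that have to be made and broken, start from the drawn reaction: `C[Si](C)(C)C/[C:7]([CH:3]=[CH2:4])=[CH:5]/[CH:8]=[C:1]=O>>C[Si](C)(C)C[C:7]1=[CH:3][CH2:4][C:1](=O)[CH:8]=[CH:5]1`. C1-C4 is the one new bond, and it joins the ketene carbon C1 to the vinyl end C4. Nothing is cut completely. C1-C8 drops to a single bond, C5-C7 drops to a single bond, and C3-C4 drops to a single bond. In exchange, C8-C5 rises to a double bond and C7-C3 rises to a double bond. Walking round the product, the ring holds six atoms: C1, C4, C3, C7, C5 and C8. The oxygen stays on C1, now as a ketone, and the trimethylsilylmethyl group stays on C7. Every ring carbon was already part of the open chain. As drawn, from left to right, this step is a six-electron ring closure of a dienylketene to a cyclohexa-2,4-dienone.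

The saddle point and the minima on both sides were optimised at B3LYP-D3(BJ)/def2-SVP. Each other level here is a single-point energy on those structures, with nothing optimised again. Anyone planning around this ring closure needs a number for its barrier, so what does each level give? And how far does each one stand from the level of the geometries?

Throughout, energies are given in electronic energy at B3LYP-D3(BJ)/def2-SVP in the gas phase, unless something else is named, and a barrier is counted from the reactant at its lowest located minimum. The starting point for this closure is an 11.4 kcal/mol barrier in electronic energy above the reactant at its lowest located minimum at B3LYP-D3(BJ)/def2-SVP in the gas phase. The first single point gives a 12.0 kcal/mol barrier in electronic energy above the reactant at its lowest located minimum at B3LYP/6-31G(d)//B3LYP-D3(BJ)/def2-SVP in the gas phase. A different functional with a different basis set comes to a 15.1 kcal/mol barrier in electronic energy above the reactant at its lowest located minimum at M06-2X/def2-TZVP//B3LYP-D3(BJ)/def2-SVP in the gas phase. The remaining functional, on that same basis set, comes to a 14.2 kcal/mol barrier in electronic energy above the reactant at its lowest located minimum at ωB97M-V/def2-TZVP//B3LYP-D3(BJ)/def2-SVP in the gas phase.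

The same levels also price the whole step, from the open-chain ketene to the ring ketone. The geometries' own level has a reaction energy of -26.3 kcal/mol in electronic energy between the separate, relaxed molecules of the two sides at B3LYP-D3(BJ)/def2-SVP in the gas phase. Next in the same order comes a reaction energy of -27.2 kcal/mol in electronic energy between the separate, relaxed molecules of the two sides at B3LYP/6-31G(d)//B3LYP-D3(BJ)/def2-SVP in the gas phase. The third level has a reaction energy of -25.0 kcal/mol in electronic energy between the separate, relaxed molecules of the two sides at M06-2X/def2-TZVP//B3LYP-D3(BJ)/def2-SVP in the gas phase. The fourth has a reaction energy of -27.6 kcal/mol in electronic energy between the separate, relaxed molecules of the two sides at ωB97M-V/def2-TZVP//B3LYP-D3(BJ)/def2-SVP in the gas phase.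

That leaves the distance of each barrier from the starting number, taken level by level in the order used above. For the first single point, going from B3LYP-D3(BJ)/def2-SVP to B3LYP/6-31G(d)//B3LYP-D3(BJ)/def2-SVP, in electronic energy in the gas phase, moves the barrier, counted from the reactant at its lowest located minimum, by 0.6 kcal/mol, which counts as about the same. For the second, going from B3LYP-D3(BJ)/def2-SVP to M06-2X/def2-TZVP//B3LYP-D3(BJ)/def2-SVP, in electronic energy in the gas phase, raises the barrier, counted from the reactant at its lowest located minimum, by 3.7 kcal/mol. For the third, going from B3LYP-D3(BJ)/def2-SVP to ωB97M-V/def2-TZVP//B3LYP-D3(BJ)/def2-SVP, in electronic energy in the gas phase, raises the barrier, counted from the reactant at its lowest located minimum, by 2.8 kcal/mol.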